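Groups on the reacting atoms, read off `Clc1ccc(/[CH:3]=[S+:4]/[O-:8])cc1`: C3 carries one hydrogen and a para-chlorophenyl ring, and it is double-bonded to S4, which has a formal plus charge and holds O8 with a formal minus charge. The chlorine on the aryl ring stands para to C3 and takes no part in the bond changes. In the partner `Cl[C:1]#[CH:2]`, C1 carries a chlorine and C2 carries a hydrogen, with a triple bond between them. The two ends of the alkyne are different, so note which end goes where.

The product as drawn is `Clc1ccc([C@H:3]2[S:4][O:8][C:1](Cl)=[CH:2]2)cc1`. Walk round its ring: C3, S4, O8, C1, C2 and back to C3, five atoms. Nothing leaves: every atom of the two reactants is in the product. C3-C2 forms, linking the aryl-bearing carbon to the hydrogen-bearing alkyne carbon, and O8-C1 forms, linking oxygen to the chlorine-bearing carbon. C1 therefore ends up bearing both the chlorine and O8, and C2-C1, a triple bond in the partner, is a double bond in the ring. C3-S4 drops to a single bond, and C3 now holds four different groups: hydrogen, the aryl ring, S4 and C2. That makes it a stereocentre, and the product is drawn as one configuration. S4 has two single bonds in the product, to C3 and O8, and S4 and O8 bear no formal charge. All of this belongs to one step with one saddle point, where the reacting atoms form a ring of five atoms.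

How high is the barrier to this closure?

Energies are electronic, at B3LYP-D3(BJ)/def2-SVP; the barrier is counted from the complex of the two partners; each number in a solvent rests on single points at the gas-phase geometries and is set against the gas phase; 0.5 kcal/mol or less counts as about the same. The ring closure has, in the calculation, a barrier of 15.1 kcal/mol in the gas phase. The conductor-like model raises the barrier by 1.4 kcal/mol in acetonitrile and raises it by 0.8 kcal/mol in toluene. SMD raises the barrier by 0.6 kcal/mol in acetonitrile and raises it by 0.1 kcal/mol in toluene: the second counts as about the same as in the gas phase. The two continuum models part most for acetonitrile: SMD gives a barrier 0.8 kcal/mol lower than the conductor-like model. The charges are IAO charges. The labelled atoms are C3, the aryl-bearing carbon, S4 and O8 of the sulfur unit, and the alkyne carbons C1 and C2; at them C3-C2 and O8-C1 form, C3-S4 drops to a single bond, and C2-C1, drawn triple in the partner, is drawn double in the product. The labelled atoms bear 0.39 e less charge, whatever its sign, at the transition state than at the reactant end of the path. In every 100 steps computed alike whose labelled atoms bear over 0.10 e less charge, signs aside, at the transition state, acetonitrile in the conductor-like model lowers the barrier in 31, raises it in 34 and leaves it about the same in 35: this step belongs to the 34 with the higher barrier; in SMD acetonitrile raises this step's barrier.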